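Student: Looking only at the drawn structures, how far can one get in sketching the transition state of this step?

Let us take that slowly, beginning with what the forecaster could see: the drawn structures, the bonds that change, the level and the medium. What it could not see was any number from the calculation. The step as drawn is `COC(=O)[N-:5]/[N+:8](C)=[N:9]/C.CC[C:1]#[CH:4]>>CC[C:1]1=[CH:4][N:5](C(=O)OC)[N:8](C)[N:9]1C`. The step drawn here, read from left to right, is a 1,3-dipolar cycloaddition of an azimine to an alkyne. Partner A is `C/[N:9]=[N+:8](\C)[N-:5]C(=O)OC`, which bears N5, N8 and N9, and partner B is `[CH:4]#[C:1]CC`, which bears C1 and C4.

Read the drawing atom by atom. N5 carries the ester group and a formal negative charge. N8 carries a methyl group and a formal positive charge, and N9 carries a methyl group of its own. On the alkyne, C1 carries the ethyl group and C4 carries a hydrogen. Two bonds form, N9-C1 and N5-C4, and the product is a ring of five atoms: C1, C4, N5, N8 and N9.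

Now follow the forecaster's reasoning. The forecaster reasoned that the azimine should be a reactive partner, and it thought the ester group on N5 would temper that somewhat. The forecaster judged the alkyne an unactivated partner. From these two points the forecaster inferred a figure for the barrier above the complex. The forecaster reasoned that N5 should be the more nucleophilic end and that the terminal carbon C4 should be the more electrophilic one, though it was probably mistaken about C4, which the ethyl group tends to make the more nucleophilic carbon of the alkyne. It expected N5-C4 to be the shorter bond at the transition state and N9-C1 to be the longer one. The forecaster pictured both bonds still long and the alkyne only somewhat bent. The forecaster concluded that the transition state would be central.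

Let us put the calculation beside this, one item at a time, beginning with the saddle point itself. The structure there has a single imaginary frequency of 375i cm-1, and along the path the bonds change in one stage. Within that mode, N9-C1 makes up 47% of the stretching of the two forming bonds in the imaginary mode, and N5-C4 makes up 53% of the stretching of the two forming bonds in the imaginary mode.

Now the geometry of the two forming bonds. The optimised structure has N9-C1 measuring 2.17 Å at the transition state. The forecast of 2.35 Å for N9-C1 came out 0.18 Å too long. At the other new bond, the computed structure shows N5-C4 measuring 2.15 Å, and the forecast of 2.15 Å for N5-C4 came out exactly right, which counts as a hit. For scale, the product has N9-C1 measuring 1.41 Å at the product end of the path and N5-C4 measuring 1.43 Å.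

Lengths are one measure of progress, and bond orders are another. For these numbers, the charges are IAO charges and the bond orders are of Wiberg's kind, in the IAO basis, at B3LYP-D3(BJ)/def2-SVP. The saddle point carries an N9-C1 bond order of 0.33 at the transition state and an N5-C4 bond order of 0.32. Inside the two partners, the calculation has an N9-N8 bond order of 1.35, a C1-C4 bond order of 2.47 and an N8-N5 bond order of 1.23. N9-C1 has made 30% of its change in bond order, and N5-C4 has made 31% of its change in bond order. At the transition state, N5-C4 and N9-C1 are about equally far along. The two forming bonds have made 31% of their change in bond order on average at the transition state. On the look of the saddle point, the blind forecast that the transition state would be central does not hold: the transition state is early.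

That leaves the energies. Energies are given in electronic energy at ωB97M-V/def2-TZVP//B3LYP-D3(BJ)/def2-SVP in the gas phase, unless something else is named, and a barrier is counted from the complex of the two partners. Across the whole step there is a -49.0 kcal/mol reaction energy in electronic energy between the minima at the two ends of the path at ωB97M-V/def2-TZVP//B3LYP-D3(BJ)/def2-SVP in the gas phase. For the cost of bringing the two molecules into the shape of the saddle point, the electronic distortion energy of partner A at B3LYP-D3(BJ)/def2-SVP in the gas phase, 10.6 kcal/mol, and that of partner B, 9.9 kcal/mol, are about the same. Two continuum media belong here as well. Going from the gas phase to the SMD (solvation model based on density) continuum model of toluene at B3LYP-D3(BJ)/def2-SVP, in electronic energy, raises the barrier, counted from the separated molecules, by 1.6 kcal/mol, and going from the gas phase to the SMD (solvation model based on density) continuum model of acetonitrile at B3LYP-D3(BJ)/def2-SVP, in electronic energy, raises the barrier, counted from the separated molecules, by 3.9 kcal/mol.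

The height of the barrier above the complex is the remaining question. On the geometries optimised at B3LYP-D3(BJ)/def2-SVP, the saddle point's and those of the minima on both sides, the barrier in electronic energy above the complex of the two partners in the gas phase comes to 15.6 kcal/mol at B3LYP-D3(BJ)/def2-SVP, 14.9 kcal/mol at B3LYP-D3(BJ)/6-31G(d), 19.4 kcal/mol at M06-2X/def2-TZVP, 13.8 kcal/mol at PBE0-D3(BJ)/def2-SVP and 18.6 kcal/mol at ωB97M-V/def2-TZVP. The blind forecast of 18.0 kcal/mol for the barrier in electronic energy above the complex of the two partners at ωB97M-V/def2-TZVP//B3LYP-D3(BJ)/def2-SVP in the gas phase came out 0.6 kcal/mol too low, which counts as a hit.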